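`Fc1ccc([N:1]=[N+:3]=[N-:4])cc1.N#C[C:2](C#N)=[CH2:5]`

Student: Which bonds change when this azide meets this alkene, and in what order do they change?

Tutor: Two bonds have to be made, N1-C2 and N4-C5, as you can read off the labelled reaction: `Fc1ccc([N:1]=[N+:3]=[N-:4])cc1.N#C[C:2](C#N)=[CH2:5]>>N#C[C:2]1(C#N)[N:1](c2ccc(F)cc2)[N:3]=[N:4][CH2:5]1`. No bond in the drawing is broken outright. C2-C5 drops to a single bond, and N1-N3 drops to a single bond.

Let us go through the partners slowly, because the labels carry everything we need. Read the azide `[N-:4]=[N+:3]=[N:1]c1ccc(F)cc1` as a chain of three nitrogens. N1 carries the fluorophenyl ring, N3 is the middle nitrogen with the formal positive charge, and N4 is the terminal nitrogen with the formal negative charge. N1 and N3 are joined by a double bond in the drawing. In the alkene `[CH2:5]=[C:2](C#N)C#N`, C2 carries both cyano groups, C5 is the methylene end, and the two carbons are joined by a double bond.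

Now match the ends. N1, the nitrogen with the ring on it, goes to C2, the carbon with the two cyano groups. N4 goes to C5. Both cyano groups stay on C2, and the fluorine stays on its ring. The drawn product `N#C[C:2]1(C#N)[CH2:5][N:4]=[N:3][N:1]1c1ccc(F)cc1` has a ring of five atoms, running C2, N1, N3, N4, C5 and back to C2.

The step drawn here, read from left to right, is a 1,3-dipolar cycloaddition of an azide to an alkene.

To walk along the path we need common ground for the energies: what follows is electronic energy at B3LYP-D3(BJ)/def2-SVP in the gas phase, with each barrier counted from the complex of the two partners, wherever nothing else is named. We need the same for the bonds: the charges are IAO charges and the bond orders are of Wiberg's kind, in the IAO basis.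

Where does the transition state lie? 42% of the stretch of the path in which the bonds change lies before the transition state. And how high is it? The calculation arrives at a barrier that comes to 17.3 kcal/mol in electronic energy above the complex of the two partners at B3LYP-D3(BJ)/def2-SVP in the gas phase. Beside it stands a barrier that comes to 22.3 kcal/mol in electronic energy above the complex of the two partners at ωB97M-V/def2-TZVP//B3LYP-D3(BJ)/def2-SVP in the gas phase.

How far have the two new bonds come at that point? Early or late is judged here by the bond orders: on average the two forming bonds have come 37% of their way at the transition state (early under 40%, late over 60%), which makes it early; the place on the way, in per cent of the stretch, is a second measure.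

Now your question on the order: do N1-C2 and N4-C5 change at once or one after the other? Along the path N4-C5 changes before N1-C2. In numbers, N4-C5 reaches half of its change at 41% of the stretch of the path in which the bonds change, and N1-C2 reaches half of its change at 70% of that stretch. Along the path the bonds change in one stage.

Stay with the atoms N1, C2, N4 and C5 for the next point. 51% of the way along the stretch of the path in which the bonds change, the electronic energy at B3LYP-D3(BJ)/def2-SVP in the gas phase lies 16.0 kcal/mol above the complex of the two partners; N1-C2 measures 2.26 Å (bond order 0.29), N4-C5 measures 1.73 Å (0.69).

Keep your eye on the same two bonds, N1-C2 and N4-C5. 98% of the way along that stretch, the energy lies at -2.1 kcal/mol; N1-C2 measures 1.61 Å (bond order 0.84), N4-C5 measures 1.48 Å (0.99).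

Mind you, at 98% of that stretch the path is not yet at its end: the energy there lies 6.9 kcal/mol above the minimum at the product end of the path. The step as a whole comes out with a -9.0 kcal/mol reaction energy in electronic energy between the minima at the two ends of the path at B3LYP-D3(BJ)/def2-SVP in the gas phase.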